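The bonds that have to be made and broken are read from the labelled atoms of this reaction: `CC(=O)[N-:4][N+:9](C)=[CH2:6].O=C[CH:5]=[CH2:1]>>CC(=O)[N:4]1[N:9](C)[CH2:6][CH2:1][C@H:5]1C=O`. The step drawn here, read from left to right, is a 1,3-dipolar cycloaddition of an azomethine imine to an alkene. Two bonds form, C6-C1 and N4-C5, and no pair of atoms bonded on the left stands apart on the right. C6-N9 drops to a single bond. C1-C5 drops to a single bond as well. The azomethine imine `[CH2:6]=[N+:9](C)[N-:4]C(C)=O` is a chain of three atoms, C6, N9 and N4. C6 is a methylene end, doubly bonded to N9, which carries a methyl group and the formal positive charge. N4 carries the formal negative charge and an acetyl group. The alkene `[CH2:1]=[CH:5]C=O` is acrolein, an aldehyde in which C1 is the methylene end and C5 bears one hydrogen and the formyl group. The product `CC(=O)[N:4]1[C@H:5](C=O)[CH2:1][CH2:6][N:9]1C` is a neutral pyrazolidine, a saturated five-membered ring of N4, N9, C6, C1 and C5, with no formal charge on either nitrogen. C5 is a stereocentre in this ring, drawn with one configuration, with N4, C1, the formyl carbon and one hydrogen around it. C1 is a methylene group between C5 and C6. The comparison is of electronic energies in the gas phase; one set of geometries, optimised at B3LYP-D3(BJ)/def2-SVP, serves both levels; reaction energies are differences between the separate, relaxed molecules of the two sides. This step's reaction energy is -38.8 kcal/mol at B3LYP/def2-SVP and -46.9 kcal/mol at B3LYP-D3(BJ)/def2-SVP; the shift is -8.1 kcal/mol. In this class, with 238 steps counted, shifts run from -10.7 kcal/mol to -7.3 kcal/mol in eight cases of ten, with a median of -8.8 kcal/mol; this step is among those counted and lies inside that span. Given a further step of the class, the class's rule gives its reaction energy at B3LYP-D3(BJ)/def2-SVP as the one at B3LYP/def2-SVP less 8.8 kcal/mol, usually to within 1.9 kcal/mol, that span's farthest reach from its median; such a margin covers the move from one level to the other and says nothing of the error left at the second. On this step: -38.8 kcal/mol less 8.8 kcal/mol gives -47.6 kcal/mol; the value computed at B3LYP-D3(BJ)/def2-SVP is -46.9 kcal/mol, 0.7 kcal/mol away, inside the margin.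

How often such an estimate holds was counted on some computed cases of the class; for further cases it may hold less often.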